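In the reactant `C[CH:5](C)[C:6](=O)/[CH:9]=[CH:8]/N` the carbonyl carbon C6 carries an oxygen atom, the isopropyl carbon C5 with its two methyl groups, and the alkene carbon C9. C9 is doubly bonded to C8, and C8 bears the amino group. The product `C[CH:5](C)[C@H:8](N)[CH:9]=[C:6]=O` has the isopropyl group on the carbon that bears the nitrogen. C5-C6 breaks and C5-C8 forms. C9-C8 drops to a single bond, and C6-C9 rises to a double bond, so that C9, C6 and the oxygen atom are joined by two consecutive double bonds. C8 ends with four single bonds: to C5, to C9, to nitrogen and to a hydrogen atom. The reacting atoms C5, C6, C9 and C8 form a ring of four atoms at the transition state.

From the structures alone the forecaster reasoned that the amino group would push electron density toward C9 and leave C8 ready to accept the migrating carbon with its bonding pair. It thought that this should help the shift. The forecaster argued that C5 would nevertheless have to reach over C9 at a sharp angle, and that the product would give up the conjugation of the starting material. On this reasoning the barrier was expected to be high. The old bond to C6 was expected to give way before the new bond to C8 develops. The forecaster pictured all of this in a single stage. It also expected a transition state lying late, close to the product.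

The path can now be followed from the reactant end to the product end. For every energy that comes next, barriers are counted from the minimum at the reactant end of the path; unless something else is named they are given in electronic energy, in the gas phase, at B3LYP-D3(BJ)/def2-SVP. For the degree of bonding, the bond orders are of Wiberg's kind, in the IAO basis.

The place to look at is the top of the path, where C5 stands between its old partner and its new one: at 44% of the stretch of the path in which the bonds change the electronic energy at B3LYP-D3(BJ)/def2-SVP in the gas phase is 71.9 kcal/mol above the minimum at the reactant end of the path, with C5-C8 at 2.27 Å (bond order 0.33), C5-C6 at 2.16 Å (0.37). The climb to this point is a barrier of 71.9 kcal/mol in electronic energy above the minimum at the reactant end of the path at B3LYP-D3(BJ)/def2-SVP in the gas phase. A single-point energy on the same geometry yields a barrier of 75.3 kcal/mol in electronic energy above the minimum at the reactant end of the path at ωB97M-V/def2-TZVP//B3LYP-D3(BJ)/def2-SVP in the gas phase. On the height of the saddle point, the blind forecast of 42.0 kcal/mol for the barrier in electronic energy above the minimum at the reactant end of the path at B3LYP-D3(BJ)/def2-SVP in the gas phase was 29.9 kcal/mol too low.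

Where does this point lie among the bond changes? The blind forecast that the transition state would be late does not hold: judged by how far the bond changes have come, the transition state is central.

Beyond the top, the thing to watch is how C5 settles on C8 while C6 is left with C9 and the oxygen atom. Near the product end of the stretch, at 96% of the stretch of the path in which the bonds change the electronic energy at B3LYP-D3(BJ)/def2-SVP in the gas phase is 42.3 kcal/mol above the minimum at the reactant end of the path, with C5-C8 at 1.82 Å (bond order 0.86), C5-C6 at 2.60 Å (0.02).

Two questions about the course of the path remain. How many stages does it have? The blind forecast that the path would run in one stage holds: along the path the bonds change in one stage. As for the sequence of the two bonds to C5, the forecast that C5-C6 would change before C5-C8 along the path has the numbers leaning its way: they put the breaking of C5-C6 ahead, though not by enough on every measure for a firm call.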